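Which bonds have to be made and broken in `O=[N+]([O-])c1ccc([C:2]#[N+:9][CH2-:3])cc1.C[N:5]=[CH2:7]>>C[N:5]1[CH2:3][N:9]=[C:2](c2ccc([N+](=O)[O-])cc2)[CH2:7]1`, and what stands at the reacting atoms?

As drawn, from left to right, this step is a 1,3-dipolar cycloaddition of a nitrile ylide to an imine.

The two bonds to make are C2-C7, a new carbon-carbon bond, and C3-N5, a new carbon-nitrogen bond. Neither reactant falls apart in the drawing, and C7-N5 drops to a single bond. The first reactant is the nitrile ylide: C2 is triply bonded to N9, which bears a formal positive charge, and N9 is bonded to C3, a methylene carbon with a formal negative charge. C2 also carries a benzene ring with a nitro group para to it. The second reactant is the imine: C7 is a methylene carbon doubly bonded to N5, and N5 carries a methyl group. The product is one molecule built on a five-membered ring of three carbon atoms and two nitrogen atoms. In that ring, C3 lies between N5 and N9, and C7 lies between N5 and C2. The one double bond of the ring joins C2 to N9, the pair that has a triple bond in the ylide. N5 has three carbon neighbours in the product: C3, C7 and the methyl carbon. The formal charges on N9 and C3 have no counterpart in the product.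

The energies are electronic, in the gas phase; each reaction energy is taken between the separate, relaxed molecules of the two sides; the geometries come from B3LYP-D3(BJ)/def2-SVP and stay the same at both levels.

This step's reaction energy is -58.8 kcal/mol at B3LYP/def2-SVP and -65.1 kcal/mol at B3LYP-D3(BJ)/def2-SVP; the shift is -6.3 kcal/mol.

Within the class, over 45 counted steps, the median shift is -6.8 kcal/mol and eight of ten fall between -8.8 kcal/mol and -5.6 kcal/mol; this step, one of those counted, lies inside that span.

On a further step of the class, the class's rule gives its reaction energy at B3LYP-D3(BJ)/def2-SVP as the one at B3LYP/def2-SVP less 6.8 kcal/mol, give or take 2.0 kcal/mol (how far the span above reaches from its median); such a margin covers the move from one level to the other and says nothing of the error left at the second.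

On this step: -58.8 kcal/mol less 6.8 kcal/mol gives -65.6 kcal/mol; the calculation at B3LYP-D3(BJ)/def2-SVP has -65.1 kcal/mol, a gap of 0.5 kcal/mol, inside the margin.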